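Start with the drawings. Both reactions take tert-butylacetylene, `[CH:8]#[C:1]C(C)(C)C`, and add a nitrile sulfide across its triple bond. In `Fc1c(F)c(F)c([C:6]#[N+:4][S-:7])c(F)c1F` a pentafluorophenyl group sits on C6, and in `C[C:6]#[N+:4][S-:7]` a methyl group sits on that same atom. Nothing else differs between the two reactions. C6 is itself a reacting atom, the carbon end of the C6-N4-S7 chain. C6-C1 forms to the alkyne carbon that carries the tert-butyl group. S7-C8 forms at the other end, to the alkyne carbon that carries the hydrogen. So the varied group stands directly on an atom that takes on a new bond. The product in each case is an isothiazole, a five-membered ring, and the drawn triple bonds C1-C8 and C6-N4 both end up inside it.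

From these structures alone, the forecaster reasoned that the flow of electron density from the alkyne into the dipole would be the decisive interaction. It reasoned that a pentafluorophenyl group on C6 should pull the empty orbital of the dipole down and make C6 a better acceptor. A weakly donating methyl group would leave the dipole less receptive. The forecaster expected the pentafluorophenyl member to have the lower barrier, and it guessed the size of the gap as well.

The level is ωB97M-V/def2-TZVP//B3LYP-D3(BJ)/def2-SVP in the gas phase and the energies are given in electronic energy, unless something else is named; a barrier is counted from the separated molecules. The blind forecast that the pentafluorophenyl member would have the lower barrier holds: the barrier in electronic energy above the separated molecules at ωB97M-V/def2-TZVP//B3LYP-D3(BJ)/def2-SVP in the gas phase for the methyl member, 16.6 kcal/mol, is higher than that for the pentafluorophenyl member, 13.6 kcal/mol. On the size of the difference, the blind forecast of 2.0 kcal/mol for the gap by which the pentafluorophenyl member would lie below the other, both barriers taken in electronic energy above the separated molecules at ωB97M-V/def2-TZVP//B3LYP-D3(BJ)/def2-SVP in the gas phase, came out 1.0 kcal/mol too small, which counts as a hit. With the group on C6 swapped, the barrier in electronic energy above the separated molecules at ωB97M-V/def2-TZVP//B3LYP-D3(BJ)/def2-SVP in the gas phase of the pentafluorophenyl member lies 3.0 kcal/mol below that of the methyl member.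

Now to the two transition states. The varied group stands on C6. The bond to ask about next is therefore C6-C1, and then S7-C8 at the far end of the chain. Bond orders are Wiberg bond orders in the IAO basis, at B3LYP-D3(BJ)/def2-SVP. Set side by side, the two members are about the same in the C6-C1 distance, the S7-C8 distance, the share of its change in bond order that C6-C1 has made and the share of its change in bond order that S7-C8 has made, all at the transition state. Within each structure the two new bonds can be compared as well: at the transition state of the pentafluorophenyl member, S7-C8 and C6-C1 are about equally far along, and at the transition state of the methyl member, S7-C8 and C6-C1 are about equally far along. As for the place of the saddle point on the path, the transition state is early in both members.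

The step ends at the two isothiazoles, and the reaction energy in electronic energy between the separate, relaxed molecules of the two sides at ωB97M-V/def2-TZVP//B3LYP-D3(BJ)/def2-SVP in the gas phase for the pentafluorophenyl member, -87.7 kcal/mol, is lower than that for the methyl member, -81.8 kcal/mol. The last thing to look at is the method behind the geometries, where the barrier in electronic energy above the separated molecules at B3LYP-D3(BJ)/def2-SVP in the gas phase for the methyl member, 12.2 kcal/mol, is higher than that for the pentafluorophenyl member, 10.2 kcal/mol.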